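The reaction `N#Cc1ccc([C@@:9]2(C(F)(F)F)[CH2:4][C:6](=O)[O:1]2)cc1>>N#Cc1ccc([C:9](C(F)(F)F)=[CH2:4])cc1.O=[C:6]=[O:1]` requires two bonds to break, C4-C6 and C9-O1, and it joins no pair of atoms that were apart in the reactant. The reactant is one molecule that holds a four-membered ring of three carbons and one oxygen. In that ring, O1 is the singly bonded oxygen of an ester group whose carbonyl carbon is C6; C6 also links to the methylene carbon C4, and C4 links to the quaternary carbon C9, which closes the ring back to O1. C9 is a stereocentre and carries the two substituents of the ring: a trifluoromethyl group and a benzene ring with a cyano group para to C9. C4 bears two hydrogens and no other group, and C6 bears no hydrogen. Opening the ring at both places gives two molecules. C4-C9 rises to a double bond, so C4 is now the methylene end of an alkene and C9 its fully substituted end. O1-C6 rises to a double bond, so C6 now bears two doubly bonded oxygens and leaves as carbon dioxide.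

This reaction's class has a card (the numbers of one class's reactions, counted together), which rests on 33 reactions of our own computing; each is, as drawn, a loss of carbon dioxide from a beta-lactone ([2+2] cycloreversion to an alkene); these reactions all start from a 4,4-disubstituted, 3-substituted, 4-substituted or 3,3,4-trisubstituted beta-lactone. Electronic energies throughout, at ωB97M-V/def2-TZVP//B3LYP-D3(BJ)/def2-SVP in the gas phase; barriers are measured from the minimum at the reactant end of the path. The card's median barrier is 41.7 kcal/mol, and eight of ten of its barriers lie between 34.9 kcal/mol and 47.1 kcal/mol. As an estimate for a member left out, the median of the others has a mean absolute error of 3.9 kcal/mol; for 21% of the members it lies within two kcal/mol. Made without this reaction, the estimate is 41.4 kcal/mol. This reaction's own calculation finds a barrier of 47.3 kcal/mol. The range of eight in ten of the card's barriers has this one over its upper end. The estimate missed by 5.9 kcal/mol, too low; that is larger than the card's mean error of 3.9 kcal/mol. At the saddle point, C4-C6 spans 1.68 Å to 1.75 Å over the card's middle eight tenths, is estimated at 1.73 Å and calculated at 1.74 Å; C9-O1 spans 2.19 Å to 2.30 Å over the card's middle eight tenths, is estimated at 2.23 Å and calculated at 2.21 Å.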